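A: Start with what sits on the atoms that react. In `O=[c:7]1[o:3][n:4][c:2](-[c:5]2cccnc2)[o:8]1` a six-membered ring with one nitrogen hangs on C2 through its carbon C5, and C7 carries an exocyclic carbonyl oxygen. C5 and the nitrogen of that ring are separated by one carbon.

B: And the ring that holds C2?

A: It is five-membered as drawn: C2, N4, O3, C7 and O8. It holds two carbons, one nitrogen and two oxygens. N4 is bonded to O3, so the ring contains a nitrogen-oxygen bond, and C7 bears O3 and O8 besides its carbonyl oxygen.

B: Is anything charged as drawn?

A: No atom in the reactant or the products bears a formal charge.

B: Then show me the whole step.

A: The step as drawn runs `O=[c:7]1[o:3][n:4][c:2](-[c:5]2cccnc2)[o:8]1>>O=[C:7]=[O:3].c1cnc[c:5]([N:4]=[C:2]=[O:8])c1`.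

B: Read it for me. Where does C7 end up?

A: In carbon dioxide, with O3 and its carbonyl oxygen. So C7-O8 breaks, N4-O3 breaks, and O3-C7 rises to a double bond.

B: That leaves O8 and N4 on C2. What becomes of the six-membered ring?

A: It no longer stands on C2. C5-C2 breaks and C5-N4 forms, so the six-membered ring ends up on nitrogen.

B: And C2 itself?

A: C2-O8 rises to a double bond, and N4, C2 and O8 make up the isocyanate group of the second product.

B: So three bonds break and one forms. Does any hydrogen take part?

A: None does. The bonds within the six-membered ring are the same on both sides of the arrow.

B: One reactant, two products. How high is the barrier for all this?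

A: Energies are electronic, at B3LYP-D3(BJ)/def2-SVP; the barrier is counted from the minimum at the reactant end of the path; each number in a solvent rests on single points at the gas-phase geometries and is set against the gas phase; 0.5 kcal/mol or less counts as about the same.

A: For this breakup of the ring the calculation gives a barrier of 42.2 kcal/mol in the gas phase.

B: For acetonitrile, the conductor-like model leaves the barrier unchanged to the tenth of a kcal/mol; SMD lowers it by 0.1 kcal/mol: both count as about the same as in the gas phase.

A: For toluene, the conductor-like model leaves the barrier unchanged to the tenth of a kcal/mol; SMD raises it by 0.1 kcal/mol: both count as about the same as in the gas phase.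

B: Between the two solvents in the conductor-like model the barrier differs by 0.0 kcal/mol, which counts as about the same.

A: By charge is meant the IAO charge.

B: The labelled atoms are C5 of the substituent and C2, N4, O3, C7 and O8 of the ring as drawn; at them C5-C2, N4-O3 and C7-O8 break, C5-N4 forms, and C2-O8 and O3-C7 rise to double bonds.

A: At the transition state the labelled atoms bear 0.37 e more charge, signs aside, than at the reactant end of the path.

A: Take 100 steps computed alike whose labelled atoms bear over 0.10 e more charge, signs aside, at the transition state: acetonitrile in the conductor-like model lowers the barrier in 64 of them, leaves it about the same in 21 and raises it in 15; this step is among the 21 with about the same barrier; in SMD acetonitrile leaves this step's barrier about the same.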